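In `N[C:4](N)=[CH2:7]` the carbon C4 carries two amino groups and is joined by a double bond to the methylene carbon C7. In `C=[CH:8][NH2:5]` the carbon C8 carries the amino nitrogen N5 and is joined by a double bond to a terminal methylene group. The product `C=[CH:8][CH2:7][C:4](N)(N)[NH2:5]` has three amino groups on C4 and an allyl chain in which C7 lies between C4 and C8. Reading the whole change from `N[C:4](N)=[CH2:7].C=[CH:8][NH2:5]>>C=[CH:8][CH2:7][C:4](N)(N)[NH2:5]`, the bonds C7-C8 and C4-N5 form, N5-C8 breaks, and C4-C7 drops to a single bond. The amino group thus passes from C8 to C4 while C7 takes its place on C8. At the saddle point the reacting atoms C4, C7, C8 and N5 form a ring of four atoms. The saddle point and the minima on both sides of it were optimised at B3LYP-D3(BJ)/def2-SVP in the gas phase; every other level enters as a single point on those structures. How high is the barrier of this exchange, and by how much does the number differ from one level to the next? A convention comes before any energy: unless something else is named, an energy here is an electronic energy at B3LYP-D3(BJ)/def2-SVP in the gas phase, and a barrier is counted from the separated molecules. One contribution can be separated within the geometry's own level: at B3LYP-D3(BJ)/def2-SVP, in electronic energy, the D3(BJ) dispersion term lowers the barrier, counted from the separated molecules, by 5.7 kcal/mol. Next come the two levels with the triple-zeta basis set. For the one, going from B3LYP-D3(BJ)/def2-SVP to M06-2X/def2-TZVP//B3LYP-D3(BJ)/def2-SVP, in electronic energy in the gas phase, raises the barrier, counted from the separated molecules, by 5.2 kcal/mol. For the other, going from B3LYP-D3(BJ)/def2-SVP to ωB97M-V/def2-TZVP//B3LYP-D3(BJ)/def2-SVP, in electronic energy in the gas phase, raises the barrier, counted from the separated molecules, by 2.7 kcal/mol. The barriers themselves stand in the same order of levels: keeping the structures of the saddle point and of the minima on both sides as B3LYP-D3(BJ)/def2-SVP gave them, the barrier in electronic energy above the separated molecules in the gas phase is 54.5 kcal/mol at B3LYP-D3(BJ)/def2-SVP, 60.2 kcal/mol at B3LYP/def2-SVP, 59.7 kcal/mol at M06-2X/def2-TZVP and 57.2 kcal/mol at ωB97M-V/def2-TZVP.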